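`O=[S@@:3]1[CH2:8][CH:6]=[CH:7][C@H:2](c2ccncc2)[O:4]1`

Notes to self on one saddle point. The ring to look at has six atoms: S3, C8, C6, C7, C2 and O4, with a further oxygen on S3, a double bond C6-C7 and the pyridine ring on C2. The reaction as drawn: `O=[S@@:3]1[CH2:8][CH:6]=[CH:7][C@H:2](c2ccncc2)[O:4]1>>O=[S:3]=[O:4].c1cc(/[CH:2]=[CH:7]/[CH:6]=[CH2:8])ccn1`. The step drawn here, read from left to right, is a retro-hetero-Diels-Alder loss of sulfur dioxide from a sultine to a diene. Reading the two sides, C8-S3 and C2-O4 break, and the sulfur leaves with both its oxygens. O4-S3 rises to a double bond. C6-C7 drops to a single bond, while C8-C6 and C7-C2 rise to double bonds, which gives the open chain with the pyridine ring at its end. At the transition state these reacting atoms form a ring of six, endo.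

The barrier of one saddle point can be quoted as several different numbers. How high is this one, in which kind of energy, and counted from where? To fix the convention: unless something else is named, an energy here is an electronic energy at ωB97M-V/def2-TZVP on geometries from B3LYP-D3(BJ)/def2-SVP in the gas phase, and a barrier is counted from the reactant at its lowest located minimum. Here the calculation finds a barrier of 20.6 kcal/mol in electronic energy above the reactant at its lowest located minimum at ωB97M-V/def2-TZVP//B3LYP-D3(BJ)/def2-SVP in the gas phase.

Now take the kinds of energy in turn, starting from that bare electronic number. Zero-point energy comes next, with a barrier of 19.0 kcal/mol in electronic energy with zero-point energy above the reactant at its lowest located minimum at ωB97M-V/def2-TZVP//B3LYP-D3(BJ)/def2-SVP in the gas phase. Going from electronic energy to electronic energy with zero-point energy at B3LYP-D3(BJ)/def2-SVP in the gas phase lowers the barrier, counted from the reactant at its lowest located minimum, by 1.6 kcal/mol. Enthalpy is the next stop, with a barrier of 19.2 kcal/mol in enthalpy above the reactant at its lowest located minimum at ωB97M-V/def2-TZVP//B3LYP-D3(BJ)/def2-SVP in the gas phase. Free energy enters as a barrier of 18.5 kcal/mol in free energy (harmonic, 1 atm) above the reactant at its lowest located minimum at ωB97M-V/def2-TZVP//B3LYP-D3(BJ)/def2-SVP in the gas phase. Going from electronic energy to free energy (harmonic, 1 atm) at B3LYP-D3(BJ)/def2-SVP in the gas phase lowers the barrier, counted from the reactant at its lowest located minimum, by 2.1 kcal/mol. The other standard state gives a barrier of 18.5 kcal/mol in free energy (harmonic, 1 M) above the reactant at its lowest located minimum at ωB97M-V/def2-TZVP//B3LYP-D3(BJ)/def2-SVP in the gas phase.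

Then the soft vibrations: in the treatment after Grimme, each vibration's entropy lies between that of a harmonic oscillator and that of a free rotor, the softer the vibration the closer to the rotor, while zero-point energy and enthalpy stay harmonic. That treatment gives a barrier of 18.7 kcal/mol in free energy (low modes after Grimme, 1 atm) above the reactant at its lowest located minimum at ωB97M-V/def2-TZVP//B3LYP-D3(BJ)/def2-SVP in the gas phase. With the other standard state it comes to a barrier of 18.7 kcal/mol in free energy (low modes after Grimme, 1 M) above the reactant at its lowest located minimum at ωB97M-V/def2-TZVP//B3LYP-D3(BJ)/def2-SVP in the gas phase. Going from electronic energy to free energy (low modes after Grimme, 1 M) at B3LYP-D3(BJ)/def2-SVP in the gas phase lowers the barrier, counted from the reactant at its lowest located minimum, by 1.9 kcal/mol.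

Last question: where does the count start? The left side of the reaction is one molecule, so there are no separated partners and no complex to weigh up. What remains is the molecule at its lowest located minimum, the zero of every barrier so far, and the minimum at the reactant end of the path, a starting point of its own. That second start gives a barrier of 20.6 kcal/mol in electronic energy above the minimum at the reactant end of the path at ωB97M-V/def2-TZVP//B3LYP-D3(BJ)/def2-SVP in the gas phase.

Where does the step lead? It ends at sulfur dioxide, `O=S=O`, and the diene `C=C/C=C/c1ccncc1`. The step has a 2.7 kcal/mol reaction energy in electronic energy between the minima at the two ends of the path at ωB97M-V/def2-TZVP//B3LYP-D3(BJ)/def2-SVP in the gas phase. The step also has a 4.6 kcal/mol reaction energy in electronic energy between the minima at the two ends of the path at B3LYP-D3(BJ)/def2-SVP in the gas phase.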